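The bonds to be made, and the bonds whose order is at stake, carry their atom labels in the reaction as drawn: `C[C:1]#[N+:5][O-:4].COc1ccc(C[C:2]#[CH:6])cc1>>COc1ccc(C[c:2]2[o:4][n:5][c:1](C)[cH:6]2)cc1`. As drawn, from left to right, this step is a 1,3-dipolar cycloaddition of a nitrile oxide to an alkyne.

The two bonds to be made are C1-C6 and O4-C2. The nitrile oxide `C[C:1]#[N+:5][O-:4]` has four heavy atoms in a chain. A methyl group stands on C1, C1 is joined to N5 by a triple bond, and N5 is joined to O4 by a single bond. As drawn, N5 carries a positive formal charge and O4 a negative one. The alkyne `[CH:6]#[C:2]Cc1ccc(OC)cc1` has its triple bond between C2 and C6. C6 is the terminal carbon and bears one hydrogen. C2 bears a methylene group, and that methylene group links the triple bond to a benzene ring with a methoxy group in the para position.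

The new bond C1-C6 joins the carbon of the nitrile oxide to the terminal carbon of the alkyne. The new bond O4-C2 joins the oxygen of the nitrile oxide to the alkyne carbon that bears the methylene group. C1-N5 and C6-C2 are drawn as triple bonds in the reactants and as bonds of a ring in the product. N5 and O4 remain joined to each other, and the drawing shows no link between two atoms severed. At the saddle point the reacting atoms C1, N5, O4, C2 and C6 form a ring of five atoms.

The product `COc1ccc(C[c:2]2[cH:6][c:1](C)[n:5][o:4]2)cc1` holds a new ring of five atoms, drawn with no formal charge, in which C1 bears the methyl group, C6 its hydrogen, and C2 the methylene group with the methoxy-substituted benzene ring.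

In this class two molecules meet at the saddle point; level, geometries and harmonic frequencies: B3LYP-D3(BJ)/def2-SVP; ideal gases, 298.15 K, 1 atm each; barriers count from the separated molecules. The Gibbs free energy of activation is the electronic barrier plus the changes in zero-point energy and thermal enthalpy, plus the entropy term, which is minus the temperature times the change in entropy. This reaction's barrier: 10.6 kcal/mol in electronic energy, 21.4 kcal/mol in free energy; the correction is +10.8 kcal/mol. Two molecules become one unit at the saddle point, so free motion turns into vibration: the entropy term alone comes to +10.7 kcal/mol. Over 118 counted reactions of the class: a median of +13.4 kcal/mol, +11.8 kcal/mol to +15.2 kcal/mol for four in five; here it lies under that range. For a further reaction of the class: its electronic barrier plus 13.4 kcal/mol, margin 1.8 kcal/mol: enough in at least four of five counted reactions. Here: 24.0 kcal/mol by the sum, 21.4 kcal/mol by the calculation: 2.6 kcal/mol apart, outside the margin.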